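Notes on this one, as drawn: `C[CH2:1][c:4]1[n:2][o:3][c:9](=O)[o:6]1>>C[CH2:1][N:2]=[C:4]=[O:6].O=[C:9]=[O:3]`. The ethyl group sits on C4 through its methylene carbon C1, and C4 has the ring atoms N2 and O6 right beside it. C9 carries a carbonyl oxygen outside the ring. The starting molecule is a single five-membered ring of two carbons, two oxygens and one nitrogen, with N2 joined to O3 and O3 joined to C9. The ethyl group shifts from carbon to nitrogen: C1-C4 breaks and C1-N2 forms. In the same step the ring comes apart into two molecules, as N2-O3 breaks and C9-O6 breaks. C4-O6 rises to a double bond, and O3-C9 rises to a double bond. What's new on the one side is ethyl isocyanate, with the ethyl group now on N2 and C4 a two-coordinate carbon between N2 and O6. On the other side, C9 leaves as carbon dioxide, bearing O3 and its carbonyl oxygen. This reaction's class has a card (a summary in numbers, counted over reactions of one class), which rests on 49 reactions of our own computing; each is, as drawn, a loss of carbon dioxide from a dioxazolone to an isocyanate (the Lossen type); all of them start from a 1,4,2-dioxazol-5-one whose position 3 is bound to a CH2 group. Energies are electronic energies at ωB97M-V/def2-TZVP//B3LYP-D3(BJ)/def2-SVP in the gas phase; a barrier counts from the minimum at the reactant end of the path. The card's barriers have a median of 41.9 kcal/mol; eight of ten lie between 41.4 kcal/mol and 42.7 kcal/mol. With each member left out in turn, the median of the others misses its barrier by 0.4 kcal/mol on the mean and comes within two kcal/mol for 100% of them. For this reaction the estimate, the median of the other members, is 41.9 kcal/mol. This reaction's barrier from the calculation itself is 42.0 kcal/mol. Among the card's barriers this one lies inside the span that holds eight of ten. The estimate is 0.1 kcal/mol too low; this miss is smaller than the card's mean error, 0.4 kcal/mol. At the saddle point, C1-N2 spans 2.20 Å to 2.24 Å over the card's middle eight tenths, is estimated at 2.21 Å and calculated at 2.21 Å; C1-C4 spans 1.56 Å to 1.58 Å over the card's middle eight tenths, is estimated at 1.57 Å and calculated at 1.57 Å; N2-O3 spans 1.91 Å to 1.94 Å over the card's middle eight tenths, is estimated at 1.93 Å and calculated at 1.93 Å; C9-O6 spans 2.15 Å to 2.24 Å over the card's middle eight tenths, is estimated at 2.19 Å and calculated at 2.20 Å.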